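`c1cc(C2CC2)c[c:7]([N+:2]#[C-:5])c1`

Reading the drawing, starting at the reacting atoms: C7 is a carbon of a benzene ring, and what sits on it is an isocyano group, bound through N2, with C5 at the free end. The two ring carbons next to C7 each carry a hydrogen and no further group. The one other substituent on the benzene ring is a cyclopropyl group, on a ring carbon meta to C7, with one hydrogen-bearing ring carbon between that position and C7. The ring carbon para to C7 carries a hydrogen as well. The reaction as drawn: `c1cc(C2CC2)c[c:7]([N+:2]#[C-:5])c1>>c1cc(C2CC2)c[c:7]([C:5]#[N:2])c1`. The step drawn here, read from left to right, is a rearrangement of an isocyanide to a nitrile.

Ring count for later use: the benzene ring has six carbons, and the cyclopropyl group has three.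

Now the bookkeeping for the step. One molecule goes in and one comes out, with no partner and no atom gained or lost. Two bonds change, and both of them are at C7: C7-C5 forms and C7-N2 breaks. The atoms involved are three: C7, N2 and C5. In the isocyanide, N2 is bonded to C7 and to C5, and C5 is bonded to N2 alone. In the nitrile, C5 is bonded to C7 and to N2, and N2 is bonded to C5 alone. So the same two-atom unit stays on the same ring carbon and is attached by its other end. N2 and C5 are joined by a triple bond on both sides of the arrow. Formal charges as drawn: the isocyanide has a plus on N2 and a minus on C5, and the nitrile has none. The cyclopropyl group and the ring carbons next to C7 are drawn identically on both sides. The product is a benzene ring with a cyano group on C7 and the cyclopropyl group meta to it.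

A bond's progress is the share made of its change in Wiberg bond order from end to end of the path; the energies, electronic, in the gas phase, at B3LYP-D3(BJ)/def2-SVP, count from the minimum at the reactant end of the path. 42.1 kcal/mol up to the saddle point, -19.2 kcal/mol from end to end of the path. At the saddle point C7-C5 measures 1.64 Å (bond order 0.69) and C7-N2 measures 1.79 Å (bond order 0.44). 61%: so far, on the mean, the two forming and breaking bonds have come at the saddle point; over 195 steps of the class, computed alike, the median is 61%, and the middle eight tenths run from 53% to 62%: this step lies at that median. Three classes computed alike, in the order of their median reaction energies, each with that median and with the median of how far the bonds have come at its saddle points: 145 steps of the kind a 1,3-dipolar cycloaddition of an azide to an alkyne: -66.6 kcal/mol, 22%; this step's own class, 195 steps: -19.3 kcal/mol, 61%; 509 steps of the kind a Cope rearrangement: -2.0 kcal/mol, 49%. In this step's class the bonds have come within 8 points of the class's median in eight of ten or more of the steps: so much to allow for on a next step of the class.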